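Which bonds between the labelled atoms have to be made, and which broken, in `c1n[cH:6][n:7][n:5][cH:4]1.C[C:8]#[C:1]Br>>C[c:8]1[cH:4]cn[cH:6][c:1]1Br.[N:5]#[N:7]`?

As drawn, from left to right, this step is a Diels-Alder reaction of a triazine or pyridazine with an alkyne in which dinitrogen leaves in the same kinetic step. From the saddle point the path followed at this level leads down to the aromatic ring and dinitrogen and passes the bicyclic adduct's geometry without stopping at a minimum.

What is each molecule? `c1[cH:4][n:5][n:7][cH:6]n1` is the triazine, a six-membered ring in which N5 and N7 are neighbours. C4 is bonded to N5, C6 is bonded to N7, and each of these two carbons carries a hydrogen. `C[C:8]#[C:1]Br` is the alkyne, with C8 and C1 joined by the triple bond, a methyl group on C8 and a bromine atom on C1.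

How do the atoms pair up? C4-C8 forms, joining C4 to the methyl-bearing carbon. C6-C1 forms, joining C6 to the bromine-bearing carbon. C4-N5 breaks and N7-C6 breaks, which frees N5 and N7 from the ring. N5-N7 rises to a triple bond in dinitrogen, and C8-C1 drops from a triple bond to an aromatic bond.

What is new in the product? `C[c:8]1[cH:4]cn[cH:6][c:1]1Br` has a six-membered ring with one nitrogen atom, the unlabelled nitrogen of the triazine. C8 and C1 stand in the ring where N5 and N7 stood, and C8-C1 is now a ring bond.

Electronic energies in the gas phase, barriers from the separated molecules; both levels on geometries from B3LYP-D3(BJ)/def2-SVP. This step's barrier reads 26.0 kcal/mol at M06-2X/def2-TZVP and 25.1 kcal/mol at ωB97M-V/def2-TZVP, a move by -0.9 kcal/mol. The 296 steps of its class computed alike show -0.5 kcal/mol in the median for that change, eight of ten between -1.0 kcal/mol and -0.1 kcal/mol: this step lies inside that span. At -0.5 kcal/mol the class's median move adds little, so the allowance matters most; take what M06-2X/def2-TZVP gives for the barrier of a next step computed alike, add the class's median, and the result estimates the ωB97M-V/def2-TZVP barrier within an allowance of 0.5 kcal/mol: among the steps counted the allowance covered eight of ten or more. By themselves this step's two barriers differ by 0.9 kcal/mol; adding the median gives 25.5 kcal/mol and leaves 0.4 kcal/mol: within the allowance. This step belongs to the 296 steps counted.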